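In `CC/[N:7]=[C:8](\C)[CH-:3][N+:2]#[C:9]C`, an ethyl group sits on N7 and a methyl group on C9, the two atoms that are to bond. C8, doubly bonded to N7, bears another methyl group. C3, with one hydrogen and the formal negative charge, links C8 to N2, which has the formal positive charge. The product is `CC[n:7]1[c:9](C)[n:2][cH:3][c:8]1C`. As drawn, from left to right, this step is a ring closure of a C-imidoyl nitrile ylide to an imidazole. The reactant is an open chain with N2 triply bonded to C9. The product is a five-membered ring of N7, C9, N2, C3 and C8, and it has no formal charge. C9-N7 is the one new bond, and it closes that ring; no bond is gone as drawn. The triple bond N2-C9 of the reactant is a double bond in the product. C8-N7 drops to a single bond, and C3-C8 rises to a double bond. In the product, N7 is bonded to three carbon atoms: C8, C9 and the ethyl group's carbon. The energies are electronic, in the gas phase; each reaction energy is taken between the reactant and the product, each at its lowest located minimum; one set of geometries, optimised at B3LYP-D3(BJ)/def2-SVP, serves both levels. From B3LYP-D3(BJ)/def2-SVP to ωB97M-V/def2-TZVP this step's reaction energy goes from -62.0 kcal/mol to -68.2 kcal/mol; the shift is -6.2 kcal/mol. Within the class, over 43 counted steps, shifts run from -7.4 kcal/mol to -6.0 kcal/mol in eight cases of ten, with a median of -6.6 kcal/mol; this step is among those counted and lies inside that span. With a further step of this class in hand, the class's rule gives its reaction energy at ωB97M-V/def2-TZVP as the one at B3LYP-D3(BJ)/def2-SVP less 6.6 kcal/mol; the margin is 0.8 kcal/mol, that span's farthest reach from its median; what the margin covers is the shift's spread among the counted steps, not the error of either level. For this step the rule yields -62.0 kcal/mol less 6.6 kcal/mol, that is -68.6 kcal/mol, against -68.2 kcal/mol at ωB97M-V/def2-TZVP; the difference, 0.4 kcal/mol, is inside the margin.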